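The ring in which the bonds change holds six reacting atoms at the saddle point, and the reaction as drawn names them: `CO[c:4]1[cH:8][cH:1]o[cH:9]1.CCC/[CH:5]=[N:7]/C>>CCC[C@H:5]1[C@@H:1]2O[C@@H:9]([C:4](OC)=[CH:8]2)[N:7]1C`

As drawn, from left to right, this step is a hetero-Diels-Alder reaction of a diene with a heterodienophile.

Which atoms does each molecule bring to that ring? The molecule `CO[c:4]1[cH:8][cH:1]o[cH:9]1` supplies C1, C8, C4 and C9, and its methoxy group stands on C4. The molecule `CCC/[CH:5]=[N:7]/C` supplies C5 and N7; C5 carries the propyl group and N7 the methyl group.

Which bonds must change on the way to `CCC[C@H:5]1[C@H:1]2[CH:8]=[C:4](OC)[C@H:9](O2)[N:7]1C`? Two bonds form, C1-C5 and C9-N7. C1-C8 drops to a single bond, and so does C4-C9. C8-C4 rises to a double bond. C5-N7 drops to a single bond. The ring oxygen stays bonded to C1 and C9 and bridges those two carbons in the product.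

Where do the structures come from? The saddle point, which is endo with propyl as the reference group, and the minima on both sides were optimised at B3LYP-D3(BJ)/def2-SVP. Every other level here is a single point on those geometries.

How high is the barrier on these geometries? The setting, unless another is named: electronic energy, B3LYP-D3(BJ)/def2-SVP, the gas phase, with a barrier measured from the separated molecules. In that setting the calculation arrives at a barrier of 27.6 kcal/mol above the separated molecules, in electronic energy at B3LYP-D3(BJ)/def2-SVP in the gas phase.

What do the two single points give for this saddle point? The first yields a barrier of 35.1 kcal/mol above the separated molecules, in electronic energy at B3LYP/6-31G(d)//B3LYP-D3(BJ)/def2-SVP in the gas phase. The second yields a barrier of 32.0 kcal/mol above the separated molecules, in electronic energy at ωB97X-D/def2-TZVP//B3LYP-D3(BJ)/def2-SVP in the gas phase.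

Now the two ends of the step. For the product against the starting molecules, the computed value is a -3.6 kcal/mol reaction energy between the separate, relaxed molecules of the two sides, in electronic energy at B3LYP-D3(BJ)/def2-SVP in the gas phase. The first single point yields a 3.6 kcal/mol reaction energy between the separate, relaxed molecules of the two sides, in electronic energy at B3LYP/6-31G(d)//B3LYP-D3(BJ)/def2-SVP in the gas phase. The second yields a -6.0 kcal/mol reaction energy between the separate, relaxed molecules of the two sides, in electronic energy at ωB97X-D/def2-TZVP//B3LYP-D3(BJ)/def2-SVP in the gas phase.

How far does each single-point barrier stand from the barrier at the level of the geometries? For the first single point, set against B3LYP-D3(BJ)/def2-SVP, B3LYP/6-31G(d)//B3LYP-D3(BJ)/def2-SVP raises the barrier, counted from the separated molecules, by 7.5 kcal/mol; both barriers are in electronic energy in the gas phase. For the second, set against B3LYP-D3(BJ)/def2-SVP, ωB97X-D/def2-TZVP//B3LYP-D3(BJ)/def2-SVP raises the barrier, counted from the separated molecules, by 4.4 kcal/mol; both barriers are in electronic energy in the gas phase.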